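`N#C[C:1](C#N)=[CH:2][CH2:5][N:3]=[N+:8]=[N-:7]>>N#C[C:1](C#N)([CH:2]=[CH2:5])[N:7]=[N+:8]=[N-:3]`

`c1ccc([C:1](c2ccccn2)=[CH:2][CH2:5][N:3]=[N+:8]=[N-:7])nc1>>c1ccc([C:1](c2ccccn2)([N:7]=[N+:8]=[N-:3])[CH:2]=[CH2:5])nc1`

Taken from left to right as drawn, the one reaction is a [3,3]-sigmatropic shift of an allylic azide (Winstein rearrangement) and so is the other.

The cyano member and the 2-pyridyl member share a chain of three carbon atoms, C1, C2 and C5, and a chain of three nitrogen atoms with N8 at its centre. Each reaction has one molecule on either side, and the two molecules are isomers. On the left-hand side of each member stands an allylic azide: N3 is bound to the methylene carbon C5, N7 is the free end of the nitrogen chain, and the carbon-carbon double bond lies between C1 and C2. On the right-hand side, N7 is bound to C1, N3 is the free end of the nitrogen chain, and C5 is the terminal carbon of a double bond to C2. The right-hand side has the bond N7-C1, which is absent on the left-hand side, and the bond N3-C5 is gone. C5-C2 rises to a double bond, and C2-C1 drops to a single bond. The changed group is the substituent on C1, present twice in each member: two cyano groups in the cyano member and two 2-pyridyl rings in the 2-pyridyl member. Each ring is attached through the carbon next to its ring nitrogen. On both sides of each reaction, these groups sit directly on C1, an atom whose bonds change.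

Either member's reaction energy is a difference between the reactant and the product, each at its lowest located minimum: right-hand side less left-hand side; what is compared throughout is the electronic reaction energy at B3LYP-D3(BJ)/def2-SVP; lower means more negative or less positive, and a lower member is named only where the two differ by more than 1.0 kcal/mol; reactants and products keep their gas-phase structures, and the solvent model is applied to these in a single-point calculation. Taken in the gas phase, the reaction energy is 14.6 kcal/mol in the cyano member's case and 5.7 kcal/mol in the 2-pyridyl member's, so that the 2-pyridyl member lies 8.9 kcal/mol lower. The reaction energies in a conductor-like polarizable continuum model of acetonitrile are 17.8 kcal/mol (the cyano member) and 6.8 kcal/mol (the 2-pyridyl member): the 2-pyridyl member is lower in reaction energy by 11.0 kcal/mol. The 2-pyridyl member's reaction energy less the cyano member's equals the energy of an exchange on paper, in which the 2-pyridyl member's reaction runs forwards and the cyano member's backwards. On going from the gas phase to the conductor-like model of acetonitrile the reaction energy of the cyano member shifts by +3.2 kcal/mol, the one of the 2-pyridyl member by +1.1 kcal/mol; the difference reads -8.9 kcal/mol in the gas phase and -11.0 kcal/mol in the conductor-like model of acetonitrile and so changes by 2.1 kcal/mol. The count for this class covers 71 pairs built from 50 reactions: the median sizes are 0.6 kcal/mol for the shift of a reaction energy and 0.6 kcal/mol for the change of a difference; in eight pairs out of ten the change stays at 1.5 kcal/mol or less; of 51 pairs with a lower member in the gas phase, that member is still the lower in the conductor-like model of acetonitrile in 49, the other one in none, and the call is too close in 2; that count includes this pair. For a pair of the class that was not counted, the difference in the gas phase is kept as the estimate in the conductor-like model of acetonitrile, with 1.5 kcal/mol either way covering eight cases out of ten; the ranking is kept in 49 of 51 ranked pairs; for a single reaction energy the median shift, 0.6 kcal/mol, is not above the 0.6 kcal/mol by which a difference changes; whether the continuum model is right in itself, these counts do not say. The rule, applied to this pair, misses by 2.1 kcal/mol, outside the 1.5 kcal/mol allowed; in the gas phase as in the conductor-like model of acetonitrile, the lower reaction energy belongs to the 2-pyridyl member.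

How often such an estimate holds was counted on some computed cases of the class; for further cases it may hold less often.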